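Let us begin with what is on the board: `C[C:7](=[C:4](C)C)[NH:8][CH:5]=O`. C7 carries a methyl group and N8, and it is double-bonded to C4. C4 carries two methyl groups. N8 carries one hydrogen and the formyl group, whose carbon is C5, and C5 bears its own hydrogen and the oxygen. Two parts of this drawing concern us: the carbon-carbon double bond between C4 and C7, and the formyl carbon C5, one atom beyond N8.

Two channels fork from this one structure. Channel 1 is drawn as `C[C:7](=[C:4](C)C)[NH:8][CH:5]=O>>[H]/[N:8]=[C:7](/C)[C:4](C)(C)[CH:5]=O`. In its product C5 is bonded to C4 and no longer to N8. So C4-C5 forms and N8-C5 breaks, while N8-C7 rises to a double bond and C7-C4 drops to a single bond. The product, `[H]/[N:8]=[C:7](/C)[C:4](C)(C)[CH:5]=O`, has a carbon-nitrogen double bond at C7, and its C4 carries two methyl groups and the formyl group.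

Channel 2 is drawn as `C[C:7](N[CH:5]=O)=[C:4](C)C>>C[C@@:7]1([CH:4](C)C)N[C:5]1=O`. Here the formyl hydrogen, H5, changes partner. C4-H5 forms, C7-C5 forms and C5-H5 breaks, and C7-C4 drops to a single bond. The product, `C[CH:4](C)[C@:7]1(C)N[C:5]1=O`, holds a three-membered ring of C7, the nitrogen and C5, with the oxygen on C5. Its C4 carries the former H5 and the two methyl groups, and the nitrogen stays bonded to both C7 and C5.

So channel 1 makes one new bond and breaks one, and channel 2 makes two and breaks one. In both, the reacting atoms form a ring of four atoms at the transition state: C4, C5, N8 and C7 in channel 1, and C4, H5, C5 and C7 in channel 2. How far has each changing bond come at these saddle points? How high is each barrier? What sets the two transition states apart?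

Take the bonds. The charges are IAO charges and the bond orders are of Wiberg's kind, in the IAO basis, at B3LYP-D3(BJ)/def2-SVP on the data set's geometries. On the two bonds at C5 in the rearrangement of the formyl group: C4-C5 has made 33% of its change in bond order at the transition state of channel 1, and N8-C5 has made 68% of its change in bond order. Which of the two has come further? At the transition state of channel 1, C4-C5 is less advanced than N8-C5.

Now the three bonds of the other channel: C4-H5 has made 38% of its change in bond order at the transition state of channel 2, C5-H5 has made 45% of its change in bond order, and C7-C5 has made 71% of its change in bond order. How does the new ring bond stand beside the two bonds to H5? At the transition state of channel 2, C4-H5 is less advanced than C7-C5, and C7-C5 is further along than C5-H5 at the transition state of channel 2. The transition state is central in both channels.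

Now the heights. The level is B3LYP-D3/TZVP in the gas phase and the energies are given in electronic energy, unless something else is named; a barrier is counted from the reactant as the data set optimised it on its own. The energies are the RGD1 data set's own, at B3LYP-D3/TZVP; the set assigned each saddle point to its reaction with a trained classifier and reports no path followed from any of them at a DFT level; bond orders and charges are ours, at B3LYP-D3(BJ)/def2-SVP on the data set's geometries. Setting the two saddle points side by side, the calculation has this: going from channel 1 to channel 2 raises the barrier in electronic energy at B3LYP-D3/TZVP in the gas phase (above the reactant as the data set optimised it on its own) by 31.8 kcal/mol, from 65.7 kcal/mol to 97.5 kcal/mol. Channel 1 has the lower barrier of the two channels told here.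

And the two products? The reaction energy in electronic energy at B3LYP-D3/TZVP in the gas phase (between the molecules of the two sides, each as the data set optimised it on its own) on channel 2, 26.7 kcal/mol, is higher than that on channel 1, 10.9 kcal/mol.

That leaves the atoms at the saddle points. C5 belongs to the reacting atoms of both channels, and here we have C5 with a charge of 0.28 e at the transition state of channel 1, and C5 with a charge of 0.36 e at the transition state of channel 2. C4 receives a new partner in both channels: C5 in channel 1, H5 in channel 2. The charge on C4 at the transition state of channel 2, 0.10 e, is more positive than that at the transition state of channel 1, -0.03 e. Does the charge on C4 at the transition state go along with the barrier here?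

In this pair the lower barrier in electronic energy at B3LYP-D3/TZVP in the gas phase goes with the more negative charge on C4 at the transition state.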